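Ethyl member: `CC[N:8]1[CH2:4][CH2:1][C:6]1=O>>CC[N:8]=[C:6]=O.[CH2:4]=[CH2:1]`. Pentafluorophenyl member: `O=[C:6]1[CH2:1][CH2:4][N:8]1c1c(F)c(F)c(F)c(F)c1F>>O=[C:6]=[N:8]c1c(F)c(F)c(F)c(F)c1F.[CH2:1]=[CH2:4]`. The two reactions drawn here belong to one class: read from left to right, each is a [2+2] cycloreversion of a beta-lactam to an alkene and an isocyanate.

In both reactions the reactant is a four-membered cyclic amide. Its ring holds the nitrogen N8, the methylene carbons C4 and C1, and the carbonyl carbon C6. Going round the ring, N8 is bonded to C4, C4 to C1, C1 to C6, and C6 back to N8. Two bonds break in each reaction: C1-C6 and C4-N8. C1-C4 rises to a double bond, and N8-C6 rises to a double bond. The ring opens into two fragments. One holds C1 and C4 and is ethene, the same product for both members. The other holds N8, C6 and the carbonyl oxygen, which stays on C6, and is an isocyanate in which C6 is doubly bonded to both N8 and the oxygen. The one group that is changed sits directly on N8, an atom at one end of the breaking bond C4-N8, and it stays on N8 in the product. In the ethyl member this group is a two-carbon chain joined to N8 through its methylene carbon, and the product is ethyl isocyanate. In the pentafluorophenyl member it is a benzene ring joined to N8 through one ring carbon, with a fluorine on each of the other five ring carbons, and the product is pentafluorophenyl isocyanate.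

At 1.0 kcal/mol or less a gap counts as too close to call; all barriers here are electronic energies in the gas phase; both levels use one set of geometries, optimised at B3LYP-D3(BJ)/def2-SVP; for either member a barrier is the height above the reactant at its lowest located minimum. At M06-2X/def2-TZVP the calculation gives 60.7 kcal/mol for the ethyl member and 55.5 kcal/mol for the pentafluorophenyl member, a gap of 5.2 kcal/mol with the pentafluorophenyl member as the lower. At ωB97M-V/def2-TZVP, the ethyl member has a barrier of 60.5 kcal/mol and the pentafluorophenyl member one of 55.6 kcal/mol; the gap is 4.9 kcal/mol, and the lower barrier is the pentafluorophenyl member's. The barriers move by -0.2 kcal/mol for the ethyl member and by +0.1 kcal/mol for the pentafluorophenyl member between M06-2X/def2-TZVP and ωB97M-V/def2-TZVP: the gap (the pentafluorophenyl member's barrier less the ethyl member's) goes from -5.2 kcal/mol to -4.9 kcal/mol and so moves by 0.3 kcal/mol. Taking the counted pairs of the class together, 41 pairs of 32 reactions, a gap moves by 0.1 kcal/mol in the median where a barrier moves by 0.2 kcal/mol (sizes alone), and by 0.3 kcal/mol or less in eight pairs of ten; the order that is called at M06-2X/def2-TZVP, in 11 pairs, stands at ωB97M-V/def2-TZVP in 8, is turned round in none and is too close to call in 3; this pair is one of those counted. For a further pair of this class, the estimate of the gap at ωB97M-V/def2-TZVP is the gap at M06-2X/def2-TZVP, to within 0.3 kcal/mol in eight cases of ten; against a gap's 0.1 kcal/mol, a barrier's own median move is 0.2 kcal/mol: twice as much or more; these numbers leave aside how near either level comes to the truth. The gap of this pair moves by 0.3 kcal/mol, which lies within the 0.3 kcal/mol that covers eight cases of ten; the pentafluorophenyl member has the lower barrier at M06-2X/def2-TZVP and at ωB97M-V/def2-TZVP alike: the order holds.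

How often such an estimate holds was counted on some computed cases of the class; for further cases it may hold less often.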